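I look at the drawing and at nothing else. One molecule is `c1ccc([C:4]#[N+:2][CH2-:9])cc1`. A phenyl group stands on C4. C4 is bonded to N2, and N2 to C9, a methylene end. N2 carries the formal positive charge and C9 the formal negative charge. The other molecule is `c1cc([C:1]#[CH:7])ccn1`. It is a terminal alkyne, with C1 and C7 as its two carbons. C7 bears one hydrogen, and C1 bears the 4-pyridyl group. So each substituent stands right on a reacting atom: the phenyl group on C4, the pyridyl ring on C1. C9 and C7 carry hydrogens alone.

Now the whole change: `c1ccc([C:4]#[N+:2][CH2-:9])cc1.c1cc([C:1]#[CH:7])ccn1>>c1ccc([C:4]2=[N:2][CH2:9][CH:7]=[C:1]2c2ccncc2)cc1`. C4-C1 forms. C9-C7 forms. Those two new bonds tie the two molecules into one ring. C1-C7 and C4-N2 are each drawn as a triple bond on the left and as a double bond on the right. Nothing leaves: every atom of both molecules ends up in the product. The product as drawn holds a five-membered ring. Walking round it, I meet C4, N2, C9, C7 and C1. The two substituted carbons end up as neighbours, and so do the two carbons with hydrogens. C7 keeps its hydrogen and C9 keeps both of its own. The product as drawn carries no formal charges.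

All four members share this change. The molecule with C4 is the same in each of them. The alkyne is what varies, and the variation is the group on C1. The other three alkynes are `[CH:7]#[C:1]c1cccc(F)c1`, `[CH:7]#[C:1]c1ccccc1F` and `[CH:7]#[C:1]c1cccc(Cl)c1`. The 4-pyridyl member has a ring nitrogen opposite the ring carbon bonded to C1. The other three have a benzene ring with one halogen on it. The 2-fluorophenyl member has fluorine on the ring carbon next to the one bonded to C1. The 3-fluorophenyl member has fluorine on the next ring carbon along, and the 3-chlorophenyl member has chlorine at that same ring position. I sort them into groups: one member with nitrogen in the ring, three with a halogen on the ring. Among those three, one has the halogen adjacent to the carbon bonded to C1, and two have it one carbon away.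

What is open? How high is the barrier in each member? Which other quantity changes from member to member along with it?

I need energies now. Barriers are counted from the separated molecules; unless something else is named they are given in electronic energy, in the gas phase, at ωB97M-V/def2-TZVP//B3LYP-D3(BJ)/def2-SVP. I begin with the pyridyl ring beside a fluorinated ring: the barrier in electronic energy above the separated molecules at ωB97M-V/def2-TZVP//B3LYP-D3(BJ)/def2-SVP in the gas phase for the 4-pyridyl member, 6.4 kcal/mol, is lower than that for the 3-fluorophenyl member, 7.8 kcal/mol. Now the fluorine on the ring carbon adjacent to the one bonded to C1: the calculation finds a barrier of 6.2 kcal/mol in electronic energy above the separated molecules at ωB97M-V/def2-TZVP//B3LYP-D3(BJ)/def2-SVP in the gas phase for the 2-fluorophenyl member. Then the chlorine: the computed climb is a barrier of 7.2 kcal/mol in electronic energy above the separated molecules at ωB97M-V/def2-TZVP//B3LYP-D3(BJ)/def2-SVP in the gas phase for the 3-chlorophenyl member. The spread in these values comes out as a range of 1.6 kcal/mol between the lowest and the highest value of the barrier in electronic energy above the separated molecules at ωB97M-V/def2-TZVP//B3LYP-D3(BJ)/def2-SVP in the gas phase in the series.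

One quantity at a time. Does the reaction energy change from member to member along with the barrier? In rising order of the reaction energy in electronic energy between the separate, relaxed molecules of the two sides at ωB97M-V/def2-TZVP//B3LYP-D3(BJ)/def2-SVP in the gas phase: the 2-fluorophenyl member, -95.8 kcal/mol, and the 4-pyridyl member, -95.8 kcal/mol, and the 3-chlorophenyl member, -95.5 kcal/mol, and the 3-fluorophenyl member, -95.4 kcal/mol, about the same.

Next, a length. Where does C4-C1 stand at the transition state in each member? In rising order of the length of C4-C1 at the transition state: the 2-fluorophenyl member, 2.53 Å; the 3-chlorophenyl member, 2.60 Å, and the 3-fluorophenyl member, 2.60 Å, and the 4-pyridyl member, 2.60 Å, about the same. The other new bond needs its own look. How long is C9-C7 at that point? The optimised structures have C9-C7 at 2.42 Å at the transition state of the 2-fluorophenyl member and C9-C7 at 2.39 Å at the transition state of the 4-pyridyl member. The remaining pair carries C9-C7 at 2.38 Å at the transition state of the 3-chlorophenyl member and C9-C7 at 2.38 Å at the transition state of the 3-fluorophenyl member.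

Lengths leave one thing open. How far has each new bond come in its bonding? By bond order is meant the Wiberg bond order in the IAO basis, at B3LYP-D3(BJ)/def2-SVP. I take the 2-fluorophenyl member: C4-C1 stands at 13% of its change in bond order at the transition state of the 2-fluorophenyl member, and C9-C7 stands at 23% of its change in bond order. On to the pyridyl ring: C4-C1 stands at 11% of its change in bond order at the transition state of the 4-pyridyl member, and C9-C7 stands at 24% of its change in bond order. The chlorine comes next: C4-C1 stands at 12% of its change in bond order at the transition state of the 3-chlorophenyl member, and C9-C7 stands at 24% of its change in bond order. One member remains: C4-C1 stands at 12% of its change in bond order at the transition state of the 3-fluorophenyl member, and C9-C7 stands at 24% of its change in bond order.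

Where on the path does that place the saddle point? The transition state is early in all four members.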